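Notes to self on the cycloaddition `C[N-:8][N+:4]#[C:1]C(F)(F)F.C/[CH:9]=[CH:5]/[N+](=O)[O-]>>C[N:8]1[N:4]=[C:1](C(F)(F)F)[C@@H:9](C)[C@@H:5]1[N+](=O)[O-]`. What the forecaster could see: the two drawn reactants, the ring product, the list of bonds that change, and the level and medium that were asked for. What it could not see: any energy, length, bond order or charge from the calculation. For naming, partner A is `C[N-:8][N+:4]#[C:1]C(F)(F)F`, which bears C1, N4 and N8, and partner B is `C/[CH:9]=[CH:5]/[N+](=O)[O-]`, which bears C5 and C9. From the drawings alone: C1-C9 forms and N8-C5 forms, and the product is a five-membered ring. The trifluoromethyl group sits on C1, a methyl group on N8, the nitro group on C5 and a methyl group on C9.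

The forecast, retold briefly. The forecaster reasoned that the nitro group on C5 pulls density out of the double bond. It reasoned that this would leave C9 as the electrophilic end of the alkene. The forecaster thought that C1 would be the more nucleophilic end of the dipole. It expected the trifluoromethyl group to temper that nucleophilicity. The main contact should therefore be C1 reaching toward C9, and the forecaster expected N8-C5 to be the longer of the two contacts. The forecaster argued that no bonds break, so the step should release much energy. From that it expected a transition state near the reactant side, with long forming bonds. For the barrier the forecaster assumed that both partners would react readily.

Now the calculation, starting with geometry. The optimised saddle point has a C1-C9 distance of 2.21 Å at the transition state. On that carbon-carbon contact, the forecast of 2.15 Å for C1-C9 is 0.06 Å shorter than the calculated value and counts as a hit. The other contact in the same structure shows an N8-C5 distance of 2.58 Å. The forecast of 2.45 Å for N8-C5 is 0.13 Å shorter than the calculated value and counts as a hit. For reference, the ring at the far side of the path has a C1-C9 distance of 1.52 Å at the product end of the path and an N8-C5 distance of 1.44 Å.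

Next question: how far have the bonds come at the saddle point? A definition is needed here: by bond order is meant the Wiberg bond order in the IAO basis, by charge the IAO charge, at B3LYP-D3(BJ)/def2-SVP. In these terms, C1-C9 has made 29% of its change in bond order at the transition state, and N8-C5 has made 14% of its change in bond order. Averaged, the two forming bonds have made 22% of their change in bond order on average. The alkene bond appears as C9-C5 with a bond order of 1.56, and the dipole's nitrogen-nitrogen bond as N8-N4 with a bond order of 1.57. Where the saddle point sits on the path: the blind forecast that the transition state would be early holds: the transition state is early. Also worth noting for the sequence, along the path N8-C5 lags behind C1-C9, and the path has a single stage. Charge moves between the fragments as well: partner A has given up 0.13 e of charge at the transition state.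

Then the energies. Convention for these notes: energies are given in electronic energy at ωB97M-V/def2-TZVP//B3LYP-D3(BJ)/def2-SVP in the gas phase, unless something else is named, and a barrier is counted from the separated molecules. Splitting the saddle point into its fragments, it takes 8.4 kcal/mol of electronic energy to distort partner A into its transition-state shape at B3LYP-D3(BJ)/def2-SVP in the gas phase. The alkene side needs 5.5 kcal/mol of electronic energy to distort partner B into its transition-state shape at B3LYP-D3(BJ)/def2-SVP in the gas phase. Against these stands an electronic interaction energy of -18.0 kcal/mol between the two distorted partners at the transition state at B3LYP-D3(BJ)/def2-SVP in the gas phase. The whole step comes with a reaction energy in electronic energy between the separate, relaxed molecules of the two sides at ωB97M-V/def2-TZVP//B3LYP-D3(BJ)/def2-SVP in the gas phase that comes to -72.6 kcal/mol. A continuum solvent matters too: going from the gas phase to the SMD (solvation model based on density) continuum model of acetonitrile at B3LYP-D3(BJ)/def2-SVP, in electronic energy, raises the barrier, counted from the separated molecules, by 2.6 kcal/mol. For the height of the saddle point, the geometry level itself yields a barrier of -4.0 kcal/mol in electronic energy above the separated molecules at B3LYP-D3(BJ)/def2-SVP in the gas phase. One single-point check has a barrier of 2.4 kcal/mol in electronic energy above the separated molecules at M06-2X/def2-TZVP//B3LYP-D3(BJ)/def2-SVP in the gas phase. The reference value of these notes is a barrier of 2.1 kcal/mol in electronic energy above the separated molecules at ωB97M-V/def2-TZVP//B3LYP-D3(BJ)/def2-SVP in the gas phase. Verdict to remember for calibration: the blind forecast of 10.0 kcal/mol for the barrier in electronic energy above the separated molecules at ωB97M-V/def2-TZVP//B3LYP-D3(BJ)/def2-SVP in the gas phase lies 7.9 kcal/mol over the calculated value.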